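`c1ccc([C:10]2=[CH:3][C:6](=[O:2])[C:4](=[O:7])[O:1]2)cc1`

The reactant carries a phenyl group on C10, one hydrogen on C3, and carbonyl oxygens on C4 and C6: `c1ccc([C:10]2=[CH:3][C:6](=[O:2])[C:4](=[O:7])[O:1]2)cc1>>c1ccc([C:10]([CH:3]=[C:6]=[O:2])=[O:1])cc1.[C-:4]#[O+:7]`. As drawn, from left to right, this step is a loss of carbon monoxide from a furan-2,3-dione to an alpha-oxoketene.

What does the ring of the reactant, `[O:2]=[C:6]1[CH:3]=[C:10](c2ccccc2)[O:1][C:4]1=[O:7]`, consist of? It has five members: O1, C10, C3, C6 and C4, with a double bond between C10 and C3. C4 stands between O1 and C6 and bears O7; C6 bears O2 and is joined to C3.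

Which bonds break? Two do, O1-C4 and C4-C6, and both lie at C4. The ring opens, and C4 leaves with O7 as `[C-:4]#[O+:7]`, in which these two atoms share a triple bond, with a formal negative charge on C4 and a formal positive charge on O7.

What becomes of the open chain, `[O:2]=[C:6]=[CH:3][C:10](=[O:1])c1ccccc1`? O1 is now bonded to C10 alone, and O1-C10 rises to a double bond on the carbon that bears the phenyl group. C3-C10 drops to a single bond. C6-C3 rises to a double bond, and C6, with double bonds to both C3 and O2, is the ketene carbon.

The geometries are those optimised in the gas phase, and a solvent model enters by single-point energies on them; barriers are heights above the reactant at its lowest located minimum; the barriers told here are electronic energies, all at B3LYP-D3(BJ)/def2-SVP. This step's barrier is 28.5 kcal/mol in the gas phase and 30.4 kcal/mol in a conductor-like polarizable continuum model of toluene, and the shift is +1.9 kcal/mol. With 368 steps of this class counted, the shifts centre on a median of +1.7 kcal/mol, with eight of ten inside +0.9 kcal/mol to +2.0 kcal/mol; this step, itself counted, lies within that span. Should a further step of the class come up, its barrier in the gas phase plus 1.7 kcal/mol stands for the one in the conductor-like model of toluene; the margin on that is 0.8 kcal/mol (so far does the span reach from its median); the margin tells how well the one medium's barrier can stand in for the other's, nothing on the continuum model's accuracy. On the present step 28.5 kcal/mol plus 1.7 kcal/mol comes out at 30.2 kcal/mol, while the conductor-like model of toluene gives 30.4 kcal/mol, and that leaves 0.2 kcal/mol, inside the margin; with nothing added the gap would be 1.9 kcal/mol.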